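What happens to the atoms in `CC(C)(C)O[C:5]([O:4][CH2:9][C:3]#[CH:8])=[CH2:2]>>CC(C)(C)O[C:5](=[O:4])[CH2:2][CH:8]=[C:3]=[CH2:9]`, and which bonds change?

The ring of atoms in which the bonds change has six members at the saddle point: C2, C5, O4, C9, C3 and C8, in that order, with C8 closing back onto C2. The step drawn here, read from left to right, is a propargyl Claisen-type [3,3]-sigmatropic rearrangement to an allene.

Let us take the reactant one atom at a time, and C5 is the place to start. It carries three partners: a double bond to the methylene end C2, a single bond to O4, and a single bond to a second oxygen that bears the tert-butyl group. O4 is joined to C9, a methylene carbon, and C9 is joined to C3. C3 holds a triple bond to C8, the terminal alkyne carbon with its one hydrogen. The molecule therefore has two unsaturated ends, the carbon-carbon double bond at C2 and the triple bond at C8, linked through C5, O4, C9 and C3.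

Now go round the ring, where each of the six links has a change to make. Between the two unsaturated ends, the new bond C2-C8 forms. On the opposite side of the ring, O4-C9 breaks. C5-O4 rises to a double bond, and C2-C5 drops to a single bond. C9-C3 rises to a double bond, and C3-C8 drops to a double bond. The tert-butoxy group on C5 stands outside the ring and stays bonded as drawn, and every hydrogen stays on its carbon.

The product is a tert-butyl ester with a new carbonyl at C5, and it bears a new allene from C9 through C3 to C8. C2 is now a methylene link between C5 and C8, and C9 is a terminal methylene.

In this class one molecule passes through the saddle point; level, geometries and harmonic frequencies: B3LYP-D3(BJ)/def2-SVP; an ideal gas, 298.15 K, 1 atm; barriers count from the reactant at its lowest located minimum. The Gibbs free energy of activation is the electronic barrier plus the changes in zero-point energy and thermal enthalpy, plus the entropy term, which is minus the temperature times the change in entropy. A correction of -0.2 kcal/mol leads from 21.2 kcal/mol in electronic energy to 21.0 kcal/mol in free energy. Four in five of 177 counted reactions of the class show a correction from -1.4 kcal/mol to +0.5 kcal/mol, median -0.6 kcal/mol; here it lies inside that range. What to try on a further reaction of the class: take off 0.6 kcal/mol, allow a margin of 1.1 kcal/mol; at least four cases in five stayed inside that. 21.2 kcal/mol less 0.6 kcal/mol leaves 20.6 kcal/mol; computed: 21.0 kcal/mol; the gap, 0.4 kcal/mol, lies inside the margin.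

How often such an estimate holds was counted on some computed cases of the class; for further cases it may hold less often.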